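Take the reaction as drawn, `O=[C:2]1[C@@H:6]2[CH:3]=[CH:7][C@H:1]([O:4]1)[CH:11]=[C:9]2c1ccco1>>O=[C:2]=[O:4].c1coc(-[c:9]2[cH:6][cH:3][cH:7][cH:1][cH:11]2)c1`, and read the groups off its left-hand side. What sits at the reacting atoms? C2 is a carbonyl carbon of a lactone, joined to the ring oxygen O4 and to C6. C1 and C6 are the two bridgeheads, and each carries one hydrogen. Next to C6 stands C9, which carries a furan ring through the ring carbon beside the furan oxygen. The step drawn here, read from left to right, is a retro-Diels-Alder loss of carbon dioxide from the bicyclic adduct of a 2-pyrone and an alkyne.

Which bonds change? You can count three bridges between C1 and C6 in the reactant: the lactone bridge through C2 and O4, the C3-C7 double bond and the C9-C11 double bond. C6-C2 breaks and C1-O4 breaks, and the lactone bridge leaves as a molecule of carbon dioxide, in which O4-C2 rises to a double bond. What is new in the other product? A benzene ring made of C1, C7, C3, C6, C9 and C11, where each carbon bears one hydrogen except C9, which bears the furan ring.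

Gas phase, electronic energies, barriers from the reactant at its lowest located minimum; the geometries come from B3LYP-D3(BJ)/def2-SVP. 14.2 kcal/mol at B3LYP-D3(BJ)/def2-SVP, 12.7 kcal/mol at B3LYP-D3(BJ)/def2-TZVP: this step's barrier moves by -1.5 kcal/mol between the two. Of its class 357 steps are computed alike: for them that move has a median of -1.6 kcal/mol, and eight of ten lie between -2.0 kcal/mol and -1.3 kcal/mol: this step lies inside that span. For a next step computed alike expect the barrier at B3LYP-D3(BJ)/def2-TZVP within 0.4 kcal/mol of its barrier at B3LYP-D3(BJ)/def2-SVP plus the class's median: in the class itself that held for eight of ten or more of the steps. With nothing added this step's barriers at B3LYP-D3(BJ)/def2-SVP and at B3LYP-D3(BJ)/def2-TZVP lie 1.5 kcal/mol apart; with the median added the sum reads 12.6 kcal/mol and misses by 0.1 kcal/mol: within the allowance. This step is itself among the 357 steps counted.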